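`O=[S@@:7]1[O:6][CH2:9][CH:4]=[CH:8][C@H:5]1c1cccc(Cl)c1>>O=[S:7]=[O:6].Clc1cccc(/[CH:5]=[CH:8]/[CH:4]=[CH2:9])c1`

`COC[C@@H:5]1[CH:8]=[CH:4][CH2:9][O:6][S@:7]1=O>>COC/[CH:5]=[CH:8]/[CH:4]=[CH2:9].O=[S:7]=[O:6]`

As drawn, from left to right, either reaction is a retro-hetero-Diels-Alder loss of sulfur dioxide from a sultine to a diene.

Both reactions start from the same core: a six-membered sultine ring of S7, O6, C9, C4, C8 and C5. S7 carries a doubly bonded exocyclic oxygen and is joined to O6 and to C5; C9 is a methylene carbon between O6 and C4; C4 and C8 share the ring's carbon-carbon double bond. In both reactions two ring bonds break, C5-S7 and C9-O6, and no bond forms between atoms that were apart. The remaining ring bonds change their drawn character: C5-C8 rises to a double bond, C4-C9 rises to a double bond, C8-C4 drops to a single bond, and O6-S7 rises to a double bond. The one group that is changed stands on C5, an atom that loses a bond. In the 3-chlorophenyl member, C5 bears a benzene ring with chlorine meta to the point of attachment; in the methoxymethyl member, C5 bears a methylene carbon that carries a methoxy oxygen. The products of each reaction are sulfur dioxide, made of S7, O6 and the exocyclic oxygen, and a diene with the carbon chain C9, C4, C8, C5, whose C5-C8 double bond is drawn trans and whose C5 keeps the group of its member.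

Each structure is the one optimised at B3LYP-D3(BJ)/def2-SVP, whatever the level of its energy; all barriers here are electronic energies in the gas phase; a gap is called only where it is larger than 1.0 kcal/mol; a barrier means, for both members, the height above the reactant at its lowest located minimum.

At B3LYP-D3(BJ)/def2-SVP the barrier is 17.8 kcal/mol for the 3-chlorophenyl member and 20.7 kcal/mol for the methoxymethyl member: the 3-chlorophenyl member has the lower barrier, by 2.9 kcal/mol.

The barriers at ωB97M-V/def2-TZVP are 25.9 kcal/mol for the 3-chlorophenyl member and 25.9 kcal/mol for the methoxymethyl member, alike to the tenth and so too close to call.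

The change from B3LYP-D3(BJ)/def2-SVP to ωB97M-V/def2-TZVP moves the 3-chlorophenyl member's barrier by +8.1 kcal/mol and the methoxymethyl member's by +5.2 kcal/mol; taken as the methoxymethyl member's barrier less the 3-chlorophenyl member's, the gap is +2.9 kcal/mol at B3LYP-D3(BJ)/def2-SVP and 0.0 kcal/mol at ωB97M-V/def2-TZVP, a move of 2.9 kcal/mol.

With 240 pairs of 221 reactions of this class counted, barriers move by 5.6 kcal/mol in the median, gaps by 0.4 kcal/mol, each taken without its sign; in eight of ten pairs the gap moves by 1.2 kcal/mol at most; among the 117 pairs with a called gap at B3LYP-D3(BJ)/def2-SVP the order is the same at ωB97M-V/def2-TZVP for 87, the other way round for 1 and too close to call for 29; this pair is among those counted.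

Turning to a further pair of the class, the gap at B3LYP-D3(BJ)/def2-SVP carries over to ωB97M-V/def2-TZVP as it is, within 1.2 kcal/mol in eight cases of ten; the barriers themselves move at least twice as far: 5.6 kcal/mol in the median against 0.4 kcal/mol; these numbers are on the change of level alone, not on how true either level is.

Worked on this pair: a move of 2.9 kcal/mol, beyond the allowance of 1.2 kcal/mol; and the order that is called at B3LYP-D3(BJ)/def2-SVP cannot be called at ωB97M-V/def2-TZVP.

How often such an estimate holds was counted on some computed cases of the class; for further cases it may hold less often.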